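`C1CC1[C:4]([O:9][CH2:1][C:8]#[CH:6])=[CH2:3]`

Trust only the drawing to begin with. C4 bears a cyclopropyl ring and, through a double bond, the terminal methylene C3; it is tied through O9 to the methylene C1 of a propargyl group, whose C8 holds a triple bond to the terminal carbon C6. The step as drawn is `C1CC1[C:4]([O:9][CH2:1][C:8]#[CH:6])=[CH2:3]>>C1CC1[C:4](=[O:9])[CH2:3][CH:6]=[C:8]=[CH2:1]`. The step drawn here, read from left to right, is a propargyl Claisen-type [3,3]-sigmatropic rearrangement to an allene. On the drawing C3-C6 forms and O9-C1 breaks, while C4-O9 rises to a double bond, C3-C4 drops to a single bond, C6-C8 drops from a triple to a double bond and C1-C8 rises to a double bond.

The forecaster reasoned that both bond changes belong to a single pericyclic event, and it expected one stage with no intermediate. The forecaster argued that the cyclopropyl ring on C4 should lower the barrier, and it thought that the alkyne bending toward an allene should raise it again. The forecaster guessed its value for the electronic barrier from the balance of these two. The forecaster reasoned that the oxygen lone pair would push O9-C1 to lengthen readily, whereas C6 would have to reach C3 over a long distance. The forecaster concluded that O9-C1 would change before C3-C6. The forecaster reasoned that a carbonyl replacing an enol ether would make the step strongly downhill, and it pictured a transition state that would be central, with bond lengths roughly midway.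

Now test each of these against the atoms themselves. Barriers are counted from the minimum at the reactant end of the path; unless something else is named they are given in electronic energy, in the gas phase, at B3LYP-D3(BJ)/def2-SVP. The bond orders are of Wiberg's kind, in the IAO basis. Look at C3 and C6: how far apart are they on the way up, and how much of O9-C1 is left? At 25% of the stretch of the path in which the bonds change the electronic energy at B3LYP-D3(BJ)/def2-SVP in the gas phase is 23.1 kcal/mol above the minimum at the reactant end of the path, with C3-C6 at 2.29 Å (bond order 0.19), O9-C1 at 1.52 Å (0.81). Where, then, does the transition state lie? The transition state comes at 40% of the stretch of the path in which the bonds change. The blind forecast that the transition state would be central does not hold: judged by how far the bond changes have come at the transition state, 35% on average (under 40% early, over 60% late), the transition state is early; the per cent of the stretch says where it lies on the way, which is another measure. How high is it? The calculation gives a barrier of 30.1 kcal/mol in electronic energy above the minimum at the reactant end of the path at ωB97M-V/def2-TZVP//B3LYP-D3(BJ)/def2-SVP in the gas phase, and beside it stands a barrier of 26.0 kcal/mol in electronic energy above the minimum at the reactant end of the path at B3LYP-D3(BJ)/def2-SVP in the gas phase. The blind forecast of 30.0 kcal/mol for the barrier in electronic energy above the minimum at the reactant end of the path at B3LYP-D3(BJ)/def2-SVP in the gas phase was 4.0 kcal/mol too high.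

How many stages lie between the two ends of the path? The blind forecast that the path would run in one stage holds: the path runs in one stage. Do C3-C6 and O9-C1 change at one moment or in turn? C3-C6 is half changed at 46% of the stretch of the path in which the bonds change, and O9-C1 is half changed at 53% of that stretch. The blind forecast that O9-C1 would change before C3-C6 along the path has the numbers leaning against it: they put C3-C6 ahead, though not by enough on every measure for a firm call.

What remains of O9-C1 further along, and what has become of C3-C6 there? At 98% of the stretch of the path in which the bonds change the electronic energy at B3LYP-D3(BJ)/def2-SVP in the gas phase is 8.6 kcal/mol below the minimum at the reactant end of the path, with C3-C6 at 1.56 Å (bond order 0.95), O9-C1 at 2.32 Å (0.05). The point at 98% of that stretch is not the path's end: its energy stands 19.1 kcal/mol above the minimum at the product end of the path. The step as drawn has a -27.7 kcal/mol reaction energy in electronic energy between the minima at the two ends of the path at B3LYP-D3(BJ)/def2-SVP in the gas phase.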